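Two reactions stand on the board today: `[H]/[N:4]=[C:8](\C)N[C:13]#[CH:7]>>C[c-:8]1[nH+][c-:13][cH:7][nH+:4]1` is the first reaction and `C[C:3]1([CH3:6])[C@H:12]([O-:2])C[NH2+:9]1>>C[C:3](=[CH2:6])[CH:12](C[NH2:9])[OH:2]` is the second reaction. Start at the left of each arrow, with the structure you are handed.

The starting structure of the first reaction is an open chain with no formal charge anywhere. At its centre stands C8, which carries a methyl group, a double bond to the nitrogen N4 and a single bond to a second nitrogen. That second nitrogen bears a hydrogen and leads on to an alkyne, whose inner carbon is C13 and whose outer carbon is C7. N4 has a hydrogen of its own, and C7 carries the terminal hydrogen of the alkyne. The hydrogens of this structure sit on the methyl group, on the two nitrogens and on the alkyne end.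

The starting structure of the second reaction is a four-membered ring of three carbons and one nitrogen, and it carries two formal charges. The ring nitrogen N9 is drawn with its hydrogens and a positive charge. Bonded to it is C3, a ring carbon with two methyl groups and no hydrogen of its own. One of those methyl groups is C6, and H6 is one of its hydrogens. The ring neighbour of C3 on the other side is C12, which has one hydrogen and the oxygen O2, drawn with a negative charge. A ring methylene stands between C12 and N9. The hydrogens here sit on the two methyl groups, on N9, on C12 and on the ring methylene, and O2 has none.

What must change in each? Begin with the first reaction and cross its arrow to `C[c-:8]1[nH+][c-:13][cH:7][nH+:4]1`, a five-membered ring of three carbons and two nitrogens. N4-C7 forms, and the ring closes. Nothing breaks outright: every atom keeps the neighbours it had, and N4 and C7 now also have each other. C13-C7, triple at the start, and C8-N4, double at the start, end up as bonds of the ring. The drawing gives that ring formal charges, plus on both nitrogens and minus on C8 and C13. The methyl group is still on C8, and each hydrogen stands on the atom that held it at the start.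

In the second reaction the arrow leads from ring to chain, to `[CH2:6]=[C:3](C)[CH:12]([OH:2])C[NH2:9]`. C3-N9 breaks, and the ring is gone. C6-H6 breaks too, and O2-H6 forms: H6 has left the carbon C6 and now stands on the oxygen O2, which is still bonded to C12. C3-C6 rises to a double bond, and C6 becomes a methylene end beside the remaining methyl group on C3. What is there at the end that was not there at the start? An alkene, an alcohol at C12 and an uncharged amine at N9, with both formal charges gone from the drawing.

Side by side, the two reactions run in opposite directions on the board. The first reaction builds a ring and the second reaction opens one. The first reaction's drawing acquires formal charges, and the second reaction's drawing gives its charges up. Both hold two atoms other than carbon and hydrogen: two nitrogens in the first reaction, a nitrogen and an oxygen in the second. Both have methyl groups in the structures on both sides of the arrow. In the first reaction every hydrogen stays in place, and in the second reaction one hydrogen changes atoms.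

Put the two sets of changing bonds next to each other, and in the second reaction a hydrogen is among the atoms whose bonds form or break, in the first reaction none is; both start from one molecule and end as one; the two are paired because their electronic barriers lie within 5.0 kcal/mol, their heavy atoms within three, they share no molecule and are not of one class. Keep both drawings in view now: a chain that closes to a ring on one side of the board, a ring that opens to a chain on the other.

The level is ωB97M-V/def2-TZVP on geometries from B3LYP-D3(BJ)/def2-SVP in the gas phase throughout; each barrier is counted from the minimum at the reactant end of the path. A frequency calculation at B3LYP-D3(BJ)/def2-SVP gives the zero-point and thermal terms; the temperature is 298.15 K.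

The first reaction's barrier in kcal/mol: electronic energy 20.4; with zero-point energy 20.3; enthalpy 19.6; free energy (harmonic, 1 atm) 20.8; free energy (low modes after Grimme, 1 M) 21.0. From electronic energy to free energy, the second reaction's barrier in kcal/mol reads 17.8 (electronic energy), 15.2 (zero-point energy added), 14.8 (enthalpy), 15.7 (free energy, harmonic, 1 atm), 15.7 (free energy, low modes after Grimme, 1 M).

Moving the standard state from 1 atm to 1 M leaves both free-energy barriers as they are: in each reaction one species goes in and one saddle point comes out. The low modes' treatment after Grimme moves the first reaction's barrier by +0.2 and the second's by 0.0 kcal/mol in the last step, apart from the standard state.

The first reaction's barrier is the higher in both: by 2.6 kcal/mol in electronic energy and by 5.3 kcal/mol in free energy (low modes after Grimme, 1 M), a gap wider by 2.7 kcal/mol. Zero-point energy changes the first reaction's barrier less the second's by +2.5, the step to enthalpy by -0.3, the step to free energy by +0.3 and the last step by +0.2 kcal/mol; a plus raises the first reaction's barrier against the second's. Of the four steps zero-point energy moves the gap most; in 74 of every 100 pairs of this kind (a hydrogen at the changing bonds in one reaction alone; both from one molecule to one) chosen as this one is, computed alike, in which one step leads at all, the same step leads. Adding zero-point energy moves the second reaction's barrier by -2.6 and the first reaction's by -0.1 kcal/mol: the second reaction's step is the lower.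

In the starting ring of the second reaction, C6-H6 sits on a methyl group of the ring carbon C3, the carbon bonded to N9.

The drawings show six bonds to hydrogen at the start of the first reaction and eleven at the start of the second. Above 2,500 cm-1 the first reaction has six modes in the reactant and six at the saddle point, the second eleven and ten; in both the first count equals the number of bonds to hydrogen atoms; in the second reaction one bond to hydrogen breaks, C6-H6, and one such mode is missing at the saddle point; in the first reaction none breaks and none is missing. The modes above 2,500 cm-1 move the first reaction's barrier by 0.0 and the second's by -3.8 kcal/mol: the second reaction's part is the lower; all other modes together move the first's by -0.1 and the second's by +1.2 kcal/mol. The zero-point step is the lower where a hydrogen is among the atoms whose bonds form or break, as in 79 of 100 pairs of this kind; here every pair of the kind is counted, whichever step leads, and only the two zero-point steps are compared. In the second reaction one stretch of a bond to hydrogen, a mode above 2,500 cm-1, is there in the reactant and not at the saddle point: that of the bond that breaks; its zero-point energy comes off the barrier; the modes above 2,500 cm-1 put 3.8 kcal/mol between the two zero-point steps, and all other modes together close 1.3 kcal/mol of that gap again.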